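For `CCO[C:6]1=[CH:2][C@@H:5]2O[C@H:3]1[CH:8]=[CH:1]2>>CCO[C:6]#[CH:2].o1[cH:5][cH:1][cH:8][cH:3]1`, which bonds have to be made and broken, and how high is the barrier? As drawn, from left to right, this step is a retro-Diels-Alder loss of an alkyne from a 7-oxanorbornadiene to a furan.

C5-C2 and C3-C6 have to break, and no bond forms between atoms that are apart in the reactant. The remaining bonds on the list change their order.

The reactant is a bicycle of six ring carbons and one bridging oxygen. C3 and C5 are the bridgeheads, each with one hydrogen, and the oxygen is bonded to both. Two two-carbon bridges link them: C6 and C2 are joined by a double bond, and so are C8 and C1. The six carbons make up a six-membered ring, and the oxygen bridge divides it into two five-membered rings. C6 is bonded to C3 and carries the ethoxy group through that group's oxygen. C2 is bonded to C5 and carries one hydrogen. C8 and C1 carry one hydrogen each, so the ethoxy group is the one substituent in the molecule. The two bonds that break therefore differ as drawn: C3-C6 ends at the carbon with the ethoxy group, and C5-C2 ends at a carbon with a hydrogen.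

In `[CH:2]#[C:6]OCC`, C6-C2 rises from a double to a triple bond, with the ethoxy group at one end and the hydrogen at the other. In `[cH:8]1[cH:1][cH:5]o[cH:3]1`, C5-C1 and C8-C3 gain double-bond character and C1-C8 drops to a single bond, which leaves an unsubstituted five-membered ring around the oxygen.

On geometries from B3LYP-D3(BJ)/def2-SVP throughout: electronic energies in the gas phase, with barriers from the reactant at its lowest located minimum. This step's barrier reads 42.5 kcal/mol at B3LYP-D3(BJ)/def2-SVP and 48.5 kcal/mol at ωB97M-V/def2-TZVP, a move by +6.0 kcal/mol. The class's own record, 153 steps computed alike: a median move of +5.4 kcal/mol, eight of ten from +3.9 kcal/mol to +7.1 kcal/mol: this step lies inside that span. A next step of this class computed alike: its barrier at B3LYP-D3(BJ)/def2-SVP plus the class's median, give or take 1.7 kcal/mol, is what to expect at ωB97M-V/def2-TZVP: it held in eight of ten or more of these steps. On this step itself 42.5 kcal/mol with the median added gives 47.9 kcal/mol, 0.6 kcal/mol from the 48.5 kcal/mol at ωB97M-V/def2-TZVP: within that allowance.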